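`CC(=O)[CH:2]=[N+:4]=[N-:3].C/[N:8]=[CH:9]/CC(F)F`

Which bonds have to be made and broken among C2, N4, N3, N8 and C9 in `CC(=O)[CH:2]=[N+:4]=[N-:3].C/[N:8]=[CH:9]/CC(F)F>>CC(=O)[C@@H:2]1[N:4]=[N:3][N:8](C)[C@H:9]1CC(F)F`? As drawn, from left to right, this step is a 1,3-dipolar cycloaddition of a diazo compound to an imine.

Two bonds form: C2-C9 and N3-N8. No bond breaks outright. C2-N4 drops to a single bond, and C9-N8 drops to a single bond. N4 and N3 are joined by a double bond in the drawing of the diazo compound and again in the drawing of the product.

What does the diazo compound bring to these atoms? Its carbon C2 bears one hydrogen and an acetyl group, which places a ketone carbonyl directly on a reacting carbon. N4, the middle nitrogen, carries the formal positive charge and is bonded to C2 and N3. N3, the terminal nitrogen, carries the formal negative charge and has no other neighbour.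

What does the imine bring? N8 bears a methyl group. C9 bears one hydrogen and a difluoroethyl chain: a methylene carbon bonded to C9, then an end carbon with two fluorines and one hydrogen. The double bond between C9 and N8 is drawn with the E arrangement.

Which atoms meet which? C2 of the diazo compound meets C9 of the imine, and the terminal N3 meets N8. At the saddle point the reacting atoms form a ring of five atoms, and the acetyl carbonyl there is s-cis to the C2-N4 bond.

What is new in the product? A five-membered ring runs C2, N4, N3, N8, C9 and back to C2. N4 and N3 carry no formal charge, N8 has three single bonds, and C2 and C9 are stereocentres, each still bearing its hydrogen.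

The geometries come from B3LYP-D3(BJ)/def2-SVP; the barriers, electronic energies in the gas phase, count from the separated molecules.

At B3LYP/def2-SVP this step's barrier is 27.5 kcal/mol, at B3LYP-D3(BJ)/def2-SVP 18.4 kcal/mol: a move by -9.1 kcal/mol.

For that change the class's median is -8.5 kcal/mol over 54 steps computed alike; eight of ten lie between -10.2 kcal/mol and -6.6 kcal/mol; this step lies inside that span.

For a next step of this class computed alike: add the class's median to the barrier at B3LYP/def2-SVP and allow for 1.9 kcal/mol: in eight of ten or more of these steps the sum lay that near the barrier at B3LYP-D3(BJ)/def2-SVP.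

On this step itself 27.5 kcal/mol with the median added gives 19.0 kcal/mol, 0.6 kcal/mol from the 18.4 kcal/mol at B3LYP-D3(BJ)/def2-SVP: within that allowance; with nothing added the two barriers lie 9.1 kcal/mol apart; this step is itself among the 54 steps counted.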